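Which number do I quote as "the barrier" of this step, when several different ones are going around?

That is a good question, and the answer starts at the drawing, so look at the step first: `O=[C:5]=[C:7](F)F.COC(=O)[C:9]#[C:2]C>>COC(=O)[C:9]1=[C:2](C)[C:5](=O)[C:7]1(F)F`. On the left, C5 carries the oxygen and is double-bonded to C7, and C7 carries two fluorines. In the other molecule, C9 bears the ester group, C2 bears the methyl group, and these two carbons share a triple bond. Reading across the arrow, C7-C9 and C5-C2 are the new bonds. C7-C5 drops to a single bond, and C2-C9 is drawn triple on the left and double on the right. The product is drawn with a four-membered ring.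

As drawn, from left to right, this step is a [2+2] cycloaddition of a ketene with an alkyne to a cyclobutenone.

Now for what is open. How high is the saddle point between these two sides? And what happens to that height when we change the kind of energy, the level or the medium, with the saddle point itself staying the same one?

We need a starting convention: what follows is electronic energy at ωB97M-V/def2-TZVP on geometries from B3LYP-D3(BJ)/def2-SVP in the gas phase, with each barrier counted from the separated molecules, wherever nothing else is named. On that footing, the step has a 9.2 kcal/mol barrier in electronic energy above the separated molecules at ωB97M-V/def2-TZVP//B3LYP-D3(BJ)/def2-SVP in the gas phase.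

Now take the kinds of energy one at a time. With zero-point energy in the count, the step has a 9.7 kcal/mol barrier in electronic energy with zero-point energy above the separated molecules at ωB97M-V/def2-TZVP//B3LYP-D3(BJ)/def2-SVP in the gas phase. Enthalpy brings a 9.3 kcal/mol barrier in enthalpy above the separated molecules at ωB97M-V/def2-TZVP//B3LYP-D3(BJ)/def2-SVP in the gas phase. Free energy comes next, with a 22.0 kcal/mol barrier in free energy (harmonic, 1 atm) above the separated molecules at ωB97M-V/def2-TZVP//B3LYP-D3(BJ)/def2-SVP in the gas phase. The treatment of the low modes then brings a 22.8 kcal/mol barrier in free energy (low modes after Grimme, 1 atm) above the separated molecules at ωB97M-V/def2-TZVP//B3LYP-D3(BJ)/def2-SVP in the gas phase.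

One choice remains for free energy. A standard state is the reference concentration of every dissolved molecule, the one at which its free energy is stated. A change of standard state brings a 20.1 kcal/mol barrier in free energy (harmonic, 1 M) above the separated molecules at ωB97M-V/def2-TZVP//B3LYP-D3(BJ)/def2-SVP in the gas phase. The low-mode treatment in that same standard state brings a 20.9 kcal/mol barrier in free energy (low modes after Grimme, 1 M) above the separated molecules at ωB97M-V/def2-TZVP//B3LYP-D3(BJ)/def2-SVP in the gas phase.

Next, keep the geometries and change the level. The barrier in electronic energy above the separated molecules in the gas phase, always with the saddle point and the minima on both sides as optimised at B3LYP-D3(BJ)/def2-SVP, comes to 4.4 kcal/mol at B3LYP-D3(BJ)/def2-SVP, 8.0 kcal/mol at M06-2X/6-311+G(d,p), 2.7 kcal/mol at PBE0-D3(BJ)/def2-SVP, 9.3 kcal/mol at ωB97X-D/6-311+G(d,p) and 9.2 kcal/mol at ωB97M-V/def2-TZVP. Counted against the geometry's own level, going from B3LYP-D3(BJ)/def2-SVP to M06-2X/6-311+G(d,p)//B3LYP-D3(BJ)/def2-SVP, in electronic energy in the gas phase, raises the barrier, counted from the separated molecules, by 3.6 kcal/mol. In the same comparison, going from B3LYP-D3(BJ)/def2-SVP to PBE0-D3(BJ)/def2-SVP//B3LYP-D3(BJ)/def2-SVP, in electronic energy in the gas phase, lowers the barrier, counted from the separated molecules, by 1.7 kcal/mol. Likewise, going from B3LYP-D3(BJ)/def2-SVP to ωB97X-D/6-311+G(d,p)//B3LYP-D3(BJ)/def2-SVP, in electronic energy in the gas phase, raises the barrier, counted from the separated molecules, by 4.9 kcal/mol.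

The continuum media come last. Going from the gas phase to a conductor-like polarizable continuum model of acetonitrile at B3LYP-D3(BJ)/def2-SVP, in electronic energy, moves the barrier, counted from the separated molecules, by 0.4 kcal/mol: the two values count as about the same. For the same solvent, going from the gas phase to the SMD (solvation model based on density) continuum model of acetonitrile at B3LYP-D3(BJ)/def2-SVP, in electronic energy, moves the barrier, counted from the separated molecules, by 0.9 kcal/mol: the two values count as about the same. For the other solvent, going from the gas phase to a conductor-like polarizable continuum model of toluene at B3LYP-D3(BJ)/def2-SVP, in electronic energy, moves the barrier, counted from the separated molecules, by 0.2 kcal/mol: the two values count as about the same. Its second model adds one more entry: going from the gas phase to the SMD (solvation model based on density) continuum model of toluene at B3LYP-D3(BJ)/def2-SVP, in electronic energy, moves the barrier, counted from the separated molecules, by 0.4 kcal/mol: the two values count as about the same.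

So much for the climb; now to where the step leads. The path shows a reaction energy of -68.3 kcal/mol in electronic energy between the minima at the two ends of the path at B3LYP-D3(BJ)/def2-SVP in the gas phase. The step has a reaction energy of -71.0 kcal/mol in electronic energy between the minima at the two ends of the path at ωB97M-V/def2-TZVP//B3LYP-D3(BJ)/def2-SVP in the gas phase.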